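Start by finding the bonds that have to be made and broken, label by label, in this reaction: `Cl[C:3]#[N+:7][O-:8].COC(=O)[C:9](F)=[CH2:1]>>COC(=O)[C@:9]1(F)[C:3](Cl)=[N:7][O:8][CH2:1]1`. The step drawn here, read from left to right, is a 1,3-dipolar cycloaddition of a nitrile oxide to an alkene. Two bonds form, C3-C9 and O8-C1. Does any bond break as drawn? None does. C9-C1, the double bond of the alkene, drops to a single bond. C3-N7, drawn as a triple bond in the nitrile oxide, is a double bond on the product side.

And what are the molecules? On the left you have `[O-:8][N+:7]#[C:3]Cl`, the nitrile oxide, where chlorine sits on C3, N7 bears a formal positive charge and O8 a formal negative one. Beside it stands `[CH2:1]=[C:9](F)C(=O)OC`, the alkene, an acrylate ester: C1 is its methylene end, and C9 bears fluorine and the methyl ester group. Which end meets which? O8 takes the methylene end C1, and C3 takes the substituted carbon C9. On the right you have one neutral molecule, `COC(=O)[C@@:9]1(F)[CH2:1][O:8][N:7]=[C:3]1Cl`, with a ring of five atoms: C1, O8, N7, C3 and C9. Formal charges are gone from N7 and O8 there. What has become of C9? It is now a stereocentre, drawn with one configuration.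

Throughout this class two molecules become one; both reaction energies are taken between the separate, relaxed molecules of the two sides, the reactant side's energy being taken off the product side's; a single level serves throughout, B3LYP-D3(BJ)/def2-SVP in the gas phase, for geometries and harmonic frequencies too. For this step the calculation gives a reaction energy of -47.6 kcal/mol in electronic energy and of -43.9 kcal/mol with zero-point energy: its correction is +3.7 kcal/mol. Every vibration keeps some energy even at absolute zero, its zero-point energy; one molecule made from two has more vibrations than the two had together. Over all 22,029 computed steps in which two molecules become one, whatever their class, none larger than 28 non-hydrogen atoms, the corrections centre on a median of +4.5 kcal/mol, with four in five between +3.4 kcal/mol and +5.6 kcal/mol; without a class to go by, the estimate is the electronic reaction energy plus 4.5 kcal/mol, give or take 1.1 kcal/mol. That count is mostly of cycloadditions, though, and a whole class of any kind can lie outside its margin. Within the class, over 1,539 counted steps, the correction has its median at +3.8 kcal/mol; +3.0 kcal/mol to +4.6 kcal/mol holds four of five; the step told here stands inside that range. The reaction energy with zero-point energy of a further step of this class is estimated by its electronic reaction energy plus 3.8 kcal/mol, the margin being 0.8 kcal/mol, as far as that range reaches from the median; it is the correction's spread that the margin measures: how accurate the reaction energy is at this level is another matter. For this step the count of molecules alone leads to -43.1 kcal/mol, the calculation to -43.9 kcal/mol: a gap of 0.8 kcal/mol, inside the count's margin of 1.1 kcal/mol. The class's rule yields -47.6 kcal/mol plus 3.8 kcal/mol, that is -43.8 kcal/mol, and leaves 0.1 kcal/mol to the computed -43.9 kcal/mol: inside the class's margin of 0.8 kcal/mol; on this step the class's rule is the closer of the two. This step's electronic reaction energy is better taken from ωB97M-V/def2-TZVP, which on the same geometries gives -55.2 kcal/mol.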